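Note to self on this step, to reread before the next one. The forecaster could see the structures, the list of bonds that change, the level and the medium. It could see nothing computed: no energy, no length, no bond order, no charge. The step as drawn is `C[C:2]1=[C:10](Br)[O:9][C:8](=[O:5])[C:1]1=[O:4]>>C[C:2]([C:10](Br)=[O:9])=[C:1]=[O:4].[C-:8]#[O+:5]`.

As drawn, from left to right, this step is a loss of carbon monoxide from a furan-2,3-dione to an alpha-oxoketene.

Reading the drawing comes next. The reactant is a five-membered ring. C2 carries the methyl group and is double-bonded to C10, which carries the bromine. C10 is joined to O9, O9 to C8, and C8 to C1, which closes back onto C2. C8 carries O5 and C1 carries O4. Two ring bonds must break, O9-C8 and C8-C1, so C8 leaves with O5 as carbon monoxide. In the chain left behind, O9-C10 rises to a double bond, C1-C2 rises to a double bond, and C2-C10 drops to a single bond; in the departing carbon monoxide, C8-O5 rises to a triple bond.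

The forecaster reasoned that O9-C8 should break with help from the lone pairs of O9 pushing toward C10. It thought that C8-C1 would be weak as a bond between two carbonyl carbons, but that stretching it would generate the ketene, the higher-energy fragment. The forecaster expected the carbon-oxygen bond to be the longer of the two at the transition state, with C8-C1 stretched only moderately. The forecaster pictured a transition state that would keep much ring character with the fragments already partly formed, and it concluded that this point should be central. The forecaster assumed that this ring would need heating to lose carbon monoxide, and it inferred its barrier from that.

Now the calculation, starting with the carbon-oxygen bond. The path opens with O9-C8 at 1.40 Å at the reactant end of the path. The optimised transition state has O9-C8 at 2.17 Å at the transition state. The forecast of 2.10 Å for O9-C8 is 0.07 Å shorter than the calculated value and counts as a hit.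

Now the carbon-carbon bond. The path opens with C8-C1 at 1.56 Å at the reactant end of the path. The same transition state has C8-C1 at 1.97 Å at the transition state. The forecast of 1.80 Å for C8-C1 is 0.17 Å shorter than the calculated value.

Charges are IAO charges and bond orders are Wiberg bond orders in the IAO basis, at B3LYP-D3(BJ)/def2-SVP. How far have the two breaking bonds come? The transition state carries an O9-C8 bond order of 0.17 at the transition state and a C8-C1 bond order of 0.43. O9-C8 has made 83% of its change in bond order, and C8-C1 has made 51% of its change in bond order. The two breaking bonds have made 67% of their change in bond order on average. On the position along the path, the blind forecast that the transition state would be central does not hold: this is a late transition state.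

The sequence deserves its own line. Along the path C8-C1 lags behind O9-C8, and the step has a synchronicity of 0.76 at the transition state. Along the path the bonds change in one stage.

The remaining bonds are worth keeping beside these. In the chain, the calculation shows an O9-C10 bond order of 1.68 at the transition state, a C1-C2 bond order of 1.39 and a C2-C10 bond order of 1.22. The two carbonyl units show a C8-O5 bond order of 2.44 and a C1-O4 bond order of 1.90.

Charges go in pairs, one atom at a time. For the departing carbon, the path opens with 0.47 e on C8 at the reactant end of the path and arrives at 0.32 e on C8 at the transition state. For the ring oxygen, it opens with -0.31 e on O9 at the reactant end of the path and arrives at -0.37 e on O9 at the transition state. For the future ketene carbon, it opens with 0.30 e on C1 at the reactant end of the path and arrives at 0.40 e on C1 at the transition state.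

Energies come last. The level is ωB97M-V/def2-TZVP//B3LYP-D3(BJ)/def2-SVP in the gas phase and the energies are given in electronic energy, unless something else is named; a barrier is counted from the reactant at its lowest located minimum. Between the two sides of the drawn equation stands a 6.0 kcal/mol reaction energy in electronic energy between the separate, relaxed molecules of the two sides at ωB97M-V/def2-TZVP//B3LYP-D3(BJ)/def2-SVP in the gas phase.

For the step itself the calculation gives a barrier of 22.2 kcal/mol in electronic energy above the reactant at its lowest located minimum at ωB97M-V/def2-TZVP//B3LYP-D3(BJ)/def2-SVP in the gas phase. The blind forecast of 32.0 kcal/mol for the barrier in electronic energy above the reactant at its lowest located minimum at ωB97M-V/def2-TZVP//B3LYP-D3(BJ)/def2-SVP in the gas phase lies 9.8 kcal/mol over the calculated value.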